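A: Here is the drawing. `[c:3]1([n:4]c2nc(-c3ccccc3)cc(n2n1)C)[C:6]([NH:5][c:2]1[cH:1]csc1C(N)=O)=[O:8]`

B: Begin at the methyl group on the pyrimidine ring, which also carries a phenyl group. That ring shares an edge with a triazole ring, where C3 stands beside N4. From C3 the path runs to carbonyl carbon C6, which bears O8, and on to N5, which holds H5 and thiophene carbon C2. Beside C2 lie C1 and a ring carbon bearing a primary carboxamide. The moving part is C6-N5.

A: What kind of step is this?

B: The step is a rotation about the bond from carbon to nitrogen of an N-aryl amide.

A: What supplied the numbers?

B: The source of both energies and geometries is OrbMol v2 (a neural network potential).

A: First, the blind forecast.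

B: The forecaster read the start as an ordinary secondary amide, with C2 beside O8 and H5 pointing toward the triazole ring. That geometry looked unusually well stabilised, with H5 bonding to the primary carboxamide and touching N4 while the whole strip stayed flat. Turning about C6-N5 was thought to break the nitrogen lone pair's donation into the electron-poor acyl group, although the thiophene competed for that pair. The lost contacts of H5 were then added to an ordinary anilide barrier. At the end the forecaster pictured the thiophene pressed against the triazole and forced to twist, without its internal hydrogen bond. At the saddle, C6-N5 was taken to lose its partial double bond and stretch.

A: Now the calculation. Where do the ends lie?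

B: At the outset C2 stands on the side of O8, and at the finish H5 does.

A: What do the energies read?

B: Counting starts at the starting minimum, with gas-phase electronic energy. The path makes a climb of 19.9 kcal/mol to the saddle point. The barrier comes from a single starting conformer. The second minimum sits 7.7 kcal/mol above the first. That leaves a barrier of 12.2 kcal/mol for the way back.

A: What happens at the axis?

B: At the outset C6-N5 is 1.36 Å, at the top 1.43 Å, at the finish 1.37 Å. The total of the bond angles around N5 moves from 360° through about 350° at the top to 359°. The torsion angle O8-C6-N5-H5 reads 73° at the top, against about 180° at the outset and about 15° at the finish. At the top the torsion angle O8-C6-N5-C2 comes to -71°; it is about 0° at the outset and about -175° at the finish. At the top C2 and H5 straddle the carbonyl plane and lean toward O8. H5···N4 stands at 3.5 Å at the top, against 2.3 Å at the outset and 3.9 Å at the finish.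

A: What else moves?

B: The group joined through C3-C6 turns as well. The tilt about C3-C6, counted from flat, reads about 15° at the top, against about 0° at the outset and about 60° at the finish. The departure from flat about N5-C2 goes from about 5° through about 30° at the top to about 30°. C6-C3 keeps the value 1.50 Å from start to end.

A: Is there another route?

B: Just one of the two ways over the top was followed.

A: What stands behind the numbers?

B: The potential was trained to match ωB97M-V/def2-TZVPD.

A: And the verdicts on the forecast?

B: For the barrier the forecast came to 19.0 kcal/mol, 0.9 kcal/mol too low. The forecast of 8.0 kcal/mol for end minus start lay 0.3 kcal/mol too high. The guess of 1.44 Å for the axis at the saddle point came out 0.01 Å too long.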